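`C[S:7]C(F)(F)F.Fc1cc(F)cc([C:6](=[O:9])[O:3][OH:1])c1`

Let us begin with what sits around the reacting atoms. S7 carries a methyl group and a trifluoromethyl group. O1 carries H1 and is bonded to O3, O3 sits on C6, and C6 bears the carbonyl oxygen O9 and a benzene ring with two fluorines on it. On the board we write the step as `C[S:7]C(F)(F)F.Fc1cc(F)cc([C:6](=[O:9])[O:3][OH:1])c1>>C[S@:7](C(F)(F)F)=[O:1].Fc1cc(F)cc([C:6]([OH:9])=[O:3])c1`.

The step drawn here, read from left to right, is an oxidation of a sulfide or thiophene at sulfur by a peracid.

Reading across the arrow, S7-O1 and H1-O9 form, while O1-H1 and O1-O3 break. O3-C6 gains double-bond character and C6-O9 drops to a single bond.

From the structures one would expect S7 to attack O1 as the nucleophile along the axis of O1-O3. The forecaster reasoned that S7-O1 would form as O1-O3 broke, and that these heavy-atom events would set the saddle point. It reasoned that H1 would still be attached to O1 there and would slide across to O9 on the far side. The forecaster concluded that S7-O1 would change before H1-O9, in a path of two stages through one transition state. The forecaster argued that the trifluoromethyl group would make S7 a poorer nucleophile and raise the barrier. It thought the ring fluorines would lower the barrier somewhat, but it judged the deactivation at sulfur to outweigh them. The forecaster expected a barrier above that of a simple sulfide and a central transition state.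

Now we walk the path, and we fix our conventions for what comes: barriers are counted from the complex of the two partners; unless something else is named they are given in electronic energy, in the gas phase, at B3LYP-D3(BJ)/def2-SVP. The charges are IAO charges and the bond orders are of Wiberg's kind, in the IAO basis.

Our eyes go to S7-O1 and O1-O3: 4% into the stretch of the path in which the bonds change, the electronic energy at B3LYP-D3(BJ)/def2-SVP in the gas phase stands at 7.8 kcal/mol above the complex of the two partners; S7-O1 is 2.53 Å long (bond order 0.07), H1-O9 is 1.74 Å long (0.10), O1-H1 is 0.99 Å long (0.74), O1-O3 is 1.46 Å long (0.92).

How high is the barrier? The calculation arrives at a 17.9 kcal/mol barrier in electronic energy above the complex of the two partners at B3LYP-D3(BJ)/def2-SVP in the gas phase. Alongside it stands a 24.6 kcal/mol barrier in electronic energy above the complex of the two partners at ωB97M-V/def2-TZVP//B3LYP-D3(BJ)/def2-SVP in the gas phase. The blind forecast of 22.0 kcal/mol for the barrier in electronic energy above the complex of the two partners at B3LYP-D3(BJ)/def2-SVP in the gas phase came out 4.1 kcal/mol too high.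

Where does the transition state lie? The transition state comes at 52% of the stretch of the path in which the bonds change. The blind forecast that the transition state would be central does not hold: judged by how far the bond changes have come, the transition state is early.

Do the bonds change together or one after the other? The forecast that the path would run in two stages does not hold: along the path the bonds change in one stage. Taking S7-O1 and H1-O9 as a pair, the forecast that S7-O1 would change before H1-O9 along the path holds: along the path S7-O1 changes before H1-O9. S7-O1 reaches half of its change at 60% of the stretch of the path in which the bonds change, and H1-O9 reaches half of its change at 86% of that stretch. For the two bonds at H1, along the path H1-O9 and O1-H1 change together.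

We stop at the transition state and look at S7, O3 and H1 once more: 52% into the stretch of the path in which the bonds change, the electronic energy at B3LYP-D3(BJ)/def2-SVP in the gas phase stands at 17.9 kcal/mol above the complex of the two partners; S7-O1 is 2.05 Å long (bond order 0.50), H1-O9 is 1.59 Å long (0.17), O1-H1 is 1.02 Å long (0.69), O1-O3 is 1.88 Å long (0.46).

At 52% of that stretch the path is not yet at its end: the energy there lies 54.6 kcal/mol above the minimum at the product end of the path. Next comes a reaction energy in electronic energy between the minima at the two ends of the path at B3LYP-D3(BJ)/def2-SVP in the gas phase that comes to -36.7 kcal/mol. The def2-SVP basis is too small for the bonds of oxidised sulfur. On the same geometries the more reliable ωB97M-V/def2-TZVP gives this step a reaction energy of -45.5 kcal/mol.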